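Could you walk me through what has to happen in `CO[C@H:6]1[C:7](=O)[CH:5]=[C:4]1c1cccc(F)c1>>CO/[CH:6]=[C:4](\c1cccc(F)c1)[CH:5]=[C:7]=O`, and how high its barrier is?

The one bond that has to break is C7-C6, the ring bond between the carbonyl carbon and the carbon that carries the methoxy group. No two atoms that stand apart in the reactant become bonded, so the other three changes are changes of order on bonds already there: C7-C5 rises to a double bond, C4-C6 rises to a double bond, and C5-C4 drops to a single bond.

Now go round the ring as drawn, which has four atoms. C7 is the carbonyl carbon, joined to C5 and C6. C5 carries one hydrogen and is double-bonded to C4. C4 bears the fluorophenyl group and has a single bond to C6. C6 is the stereocentre, with one hydrogen and the methoxy group.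

Next, count the bonds among these four carbons. The reactant has three single bonds and one double bond, and the product has one single bond and two double bonds, so each side holds five electron pairs among them.

So the product is an open chain running from C6 through C4 and C5 to C7, with the oxygen at its end. C7 keeps its double bond to oxygen and is now the ketene carbon. C6 is no stereocentre in the product: it carries one hydrogen, the methoxy group and its double bond to C4. As drawn, the methoxy group and the fluorophenyl group stand cis on that double bond.

The calculation treats all of this as one step, with the ring at one end of the path and the open chain at the other.

No structure was relaxed in a solvent: each number there rests on single points at the gas-phase geometries and is set against the gas phase; energies are electronic, at B3LYP-D3(BJ)/def2-SVP, the barrier counted from the minimum at the reactant end of the path; 0.5 kcal/mol or less counts as about the same. For the breaking of C7-C6, the calculation finds a barrier of 21.8 kcal/mol in the gas phase. Acetonitrile raises the barrier by 1.0 kcal/mol in the conductor-like model and raises it by 1.3 kcal/mol in SMD. Toluene raises the barrier by 0.5 kcal/mol in the conductor-like model and raises it by 0.9 kcal/mol in SMD: the first counts as about the same as in the gas phase. In the conductor-like model the barrier comes out about the same in acetonitrile and in toluene: 0.5 kcal/mol apart. By charge is meant the IAO charge. The labelled atoms are the ring carbons C4, C5, C6 and C7 as drawn, where C7-C6 breaks, C7-C5 and C4-C6 rise to double bonds, and C5-C4 drops to a single bond. At the transition state the labelled atoms bear about as much charge, signs aside, as at the reactant end of the path. Take 100 steps computed alike whose labelled atoms bear about as much charge, signs aside, at the transition state: acetonitrile in the conductor-like model lowers the barrier in 51 of them, leaves it about the same in 33 and raises it in 16; this step is among the 16 with the higher barrier; in SMD acetonitrile raises this step's barrier.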